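`COC(=O)[CH:6]1[CH:9]=[CH:1][CH:2]=[CH:8]1>>COC(=O)[C:6]1=[CH:9][CH:1]=[CH:2][CH2:8]1`

`F[CH:6]1[CH:9]=[CH:1][CH:2]=[CH:8]1>>F[C:6]1=[CH:9][CH:1]=[CH:2][CH2:8]1`

The two reactions shown share their class: either one, taken from left to right as drawn, is a [1,5]-sigmatropic hydrogen shift.

One group separates the two structures: the methoxycarbonyl member carries a methoxycarbonyl group on C6, and the fluoro member carries a fluorine atom there. On the left-hand side of each reaction stands a five-membered carbon ring with two double bonds. C6 is the one saturated ring carbon, holding H6 as well as the group, and the double bonds are C9-C1 and C2-C8. On the right-hand side stands a ring of the same atoms with C8 as its saturated carbon. H6-C8 is the new bond of the right-hand side, and H6-C6 is lost. C6-C9 rises to a double bond and C1-C2 rises to a double bond; C9-C1 drops to a single bond and C2-C8 drops to a single bond. In both members, on both sides, the group stands directly on C6, an atom whose bonds change.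

One definition serves both members: right-hand side less left-hand side, taken between the reactant and the product, each at its lowest located minimum; lower means further towards the negative; at 1.0 kcal/mol or less apart, two reaction energies are too close to call; structures are not part of the comparison: reactants and products are those optimised at B3LYP-D3(BJ)/def2-SVP for both levels; only the level changes; the reaction energies stay electronic and in the gas phase.

The methoxycarbonyl member has a reaction energy of -6.8 kcal/mol at M06-2X/def2-TZVP, the fluoro member one of -5.6 kcal/mol, so that the methoxycarbonyl member lies 1.2 kcal/mol lower.

For the reaction energy at ωB97M-V/def2-TZVP the calculation returns -6.4 kcal/mol for the methoxycarbonyl member and -5.3 kcal/mol for the fluoro member; the difference comes to 1.1 kcal/mol, and the lower value belongs to the methoxycarbonyl member.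

On paper, the fluoro member's reaction forwards and the methoxycarbonyl member's backwards add up to an exchange, whose energy is the fluoro member's reaction energy less the methoxycarbonyl member's.

Putting ωB97M-V/def2-TZVP in place of M06-2X/def2-TZVP shifts the methoxycarbonyl member's reaction energy by +0.4 kcal/mol and the fluoro member's by +0.3 kcal/mol; the difference between the two changes by 0.1 kcal/mol, from +1.2 kcal/mol to +1.1 kcal/mol.

From 105 reactions of this class 146 pairs were formed and counted: the median sizes are 0.6 kcal/mol for the shift of a reaction energy and 0.2 kcal/mol for the change of a difference; in eight pairs out of ten the change stays at 0.6 kcal/mol or less; 65 pairs can be ranked at M06-2X/def2-TZVP, and at ωB97M-V/def2-TZVP the ranking is unchanged in 63, reversed in none and lost, as too close, in 2; this pair was itself counted.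

On a further pair from this class, the difference at M06-2X/def2-TZVP serves as the estimate at ωB97M-V/def2-TZVP, to within 0.6 kcal/mol eight times out of ten; in 63 of the 65 ranked pairs the lower member stays the same; one reaction energy alone shifts by 0.6 kcal/mol in the median, at least double the 0.2 kcal/mol of a difference; what is measured is the change of level, not the error of either level.

This pair's own difference changes by 0.1 kcal/mol between the two settings, within the rule's 0.6 kcal/mol; and the methoxycarbonyl member keeps the lower reaction energy from M06-2X/def2-TZVP to ωB97M-V/def2-TZVP.

How often such an estimate holds was counted on some computed cases of the class; for further cases it may hold less often.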